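Start with the groups in the reaction as drawn, `C[CH2:3][CH3:5].NC(O)[C:9]#[CH:8]>>C[CH:3]=[CH2:5].NC(O)[CH:9]=[CH2:8]`. C3 is the middle carbon of the three-carbon chain: it carries a methyl group and H3. C5 is the end carbon bonded to it, and it carries H5. In the other molecule, C9 carries the carbon that holds an amino group and a hydroxyl group, while C8 is the open end of the triple bond with one hydrogen of its own.

Now read off what has to change. H3 leaves C3 and ends up on C9, and H5 leaves C5 and ends up on C8. So C9-H3 and C8-H5 are the new bonds, and C3-H3 and C5-H5 break. C3-C5 rises to a double bond, and C9-C8, triple as drawn on the left, is double as drawn on the right.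

The saddle point of this step and the minima on both sides were optimised at B3LYP-D3(BJ)/def2-SVP in gas phase. At that saddle point the reacting atoms C3, H3, C9, C8, H5 and C5 form a ring of six atoms. Every other level here is a single point on those same geometries. How high is the saddle point above the two starting molecules? And how far apart do the numbers lie from one level to the next?

Unless something else is named, an energy here is an electronic energy at B3LYP-D3(BJ)/def2-SVP in the gas phase, and a barrier is counted from the separated molecules. The geometry's own level comes to a barrier of 37.4 kcal/mol in electronic energy above the separated molecules at B3LYP-D3(BJ)/def2-SVP in the gas phase. Next in line comes a barrier of 43.0 kcal/mol in electronic energy above the separated molecules at B3LYP/def2-SVP//B3LYP-D3(BJ)/def2-SVP in the gas phase. The calculation then yields a barrier of 46.4 kcal/mol in electronic energy above the separated molecules at M06-2X/def2-TZVP//B3LYP-D3(BJ)/def2-SVP in the gas phase. The final single point brings a barrier of 46.5 kcal/mol in electronic energy above the separated molecules at ωB97M-V/def2-TZVP//B3LYP-D3(BJ)/def2-SVP in the gas phase.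

What about the two sides of the equation, the product molecules set against the starting ones? The geometry's own level has a reaction energy in electronic energy between the separate, relaxed molecules of the two sides at B3LYP-D3(BJ)/def2-SVP in the gas phase that comes to -16.1 kcal/mol. Next comes a reaction energy in electronic energy between the separate, relaxed molecules of the two sides at B3LYP/def2-SVP//B3LYP-D3(BJ)/def2-SVP in the gas phase that comes to -15.5 kcal/mol. The calculation also returns a reaction energy in electronic energy between the separate, relaxed molecules of the two sides at M06-2X/def2-TZVP//B3LYP-D3(BJ)/def2-SVP in the gas phase that comes to -13.6 kcal/mol. The final entry is a reaction energy in electronic energy between the separate, relaxed molecules of the two sides at ωB97M-V/def2-TZVP//B3LYP-D3(BJ)/def2-SVP in the gas phase that comes to -14.3 kcal/mol.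

Back to the barrier, one level set beside another. At B3LYP-D3(BJ)/def2-SVP, in electronic energy, the D3(BJ) dispersion term lowers the barrier, counted from the separated molecules, by 5.7 kcal/mol. Now take the remaining two levels in the same order. Set against B3LYP-D3(BJ)/def2-SVP, M06-2X/def2-TZVP//B3LYP-D3(BJ)/def2-SVP raises the barrier, counted from the separated molecules, by 9.1 kcal/mol, both in electronic energy in the gas phase. And for the final one, set against B3LYP-D3(BJ)/def2-SVP, ωB97M-V/def2-TZVP//B3LYP-D3(BJ)/def2-SVP raises the barrier, counted from the separated molecules, by 9.2 kcal/mol, both in electronic energy in the gas phase.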